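In `C[N:8]([SiH3:9])[C:4](c1c(F)c(F)c(F)c(F)c1F)=[O:3]>>C/[N:8]=[C:4](\c1c(F)c(F)c(F)c(F)c1F)[O:3][SiH3:9]`, Si9-O3 forms and Si9-N8 breaks: the silyl group leaves nitrogen and comes to rest on oxygen. The reactant is a neutral tertiary amide of pentafluorobenzoic acid, and its nitrogen, N8, carries three groups: a methyl group, the silyl group through Si9, and the acyl carbon C4. Si9 bears three hydrogen atoms, with N8 as its fourth neighbour. C4 is double-bonded to O3 and joined to N8, and its third neighbour is a pentafluorophenyl group. That group is a benzene ring of six carbon atoms, five of which bear a fluorine atom, and the one ring carbon without fluorine is the point of attachment. Two of the fluorine atoms stand on the ring carbons directly beside that point of attachment, flanking the bond to the acyl carbon. In the reactant O3 has C4 as its only neighbour. N8 and O3 are both neighbours of C4, and Si9 passes between these two atoms. In the product, a silyl imidate and an isomer of the reactant, N8-C4 rises to a double bond and C4-O3 drops to a single bond; O3 now bears Si9, and N8 bears the methyl group and C4 alone. Neither structure carries a formal charge.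

The numbers of 31 reactions of our own computing, each, as drawn, a 1,3-shift of a silyl group from nitrogen to oxygen, stand together on a card (a summary in numbers, counted over reactions of one class) of this reaction's class; these reactions all start from a carboxamide with a silyl group on nitrogen; each holds 12 to 18 non-hydrogen atoms in all. The level is ωB97M-V/def2-TZVP//B3LYP-D3(BJ)/def2-SVP in the gas phase, the energies are electronic, and a barrier counts from the minimum at the reactant end of the path. The card's barriers: median 18.5 kcal/mol; eight in ten from 12.9 kcal/mol to 20.1 kcal/mol. As an estimate for a member left out, the median of the others has a mean absolute error of 2.6 kcal/mol; for 55% of the members it lies within two kcal/mol. The estimate for this reaction is 18.5 kcal/mol: the median of the members beside it. Calculated, this reaction's barrier is 12.9 kcal/mol. This barrier lies at the lower edge of the span in which eight of ten of the card's barriers lie, within 0.1 kcal/mol of that end. The estimate missed by 5.6 kcal/mol, too high; that is larger than the card's mean error of 2.6 kcal/mol. At the saddle point, Si9-O3: between 1.99 Å and 2.06 Å in eight of ten of the card's reactions, 2.04 Å by the card's estimate, 1.94 Å in the calculation; Si9-N8: between 2.02 Å and 2.11 Å in eight of ten of the card's reactions, 2.09 Å by the card's estimate, 2.03 Å in the calculation.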